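The reactant `C[Si](C)(C)[C:5]([S:7][CH2:6][CH:3]=[CH2:2])=[CH2:4]` is read from its sulfur atom outward. S7 carries two carbon arms. One arm is an allyl group, in which the methylene carbon C6 is bonded to S7, C3 is the middle carbon and C2 is the terminal methylene carbon. The other arm is a vinyl group, in which C5 is bonded to S7 and C4 is the terminal methylene carbon. C5 also bears the trimethylsilyl group. The termini C4 and C2 carry only hydrogen atoms.

The product `C[Si](C)(C)[C:5](=[S:7])[CH2:4][CH2:2][CH:3]=[CH2:6]` tells which bonds must change. C4-C2 forms and S7-C6 breaks. C5-S7 rises to a double bond, and C6-C3 rises to a double bond. C4-C5 drops to a single bond, and C3-C2 drops to a single bond. The whole change reads `C[Si](C)(C)[C:5]([S:7][CH2:6][CH:3]=[CH2:2])=[CH2:4]>>C[Si](C)(C)[C:5](=[S:7])[CH2:4][CH2:2][CH:3]=[CH2:6]`. The reacting atoms C4, C5, S7, C6, C3 and C2 make up a ring of six atoms at the transition state. This ring has two shapes, and they name the rival paths: boat and chair. Both paths change the same bonds and reach the same product.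

From the structures alone, the forecaster reasoned that the chair would stagger the two three-atom parts of the ring and would spare the eclipsing of neighbouring bonds to hydrogen. The forecaster argued that the long bonds at S7 would soften the ring and would reduce the eclipsing penalty of the boat. The silyl group on C5 was expected to point outward in both shapes, so it should discriminate only weakly between them. The hydrogen-only termini should, in the forecaster's view, spare the boat any further penalty. The forecaster expected that the chair path would have the lower barrier, with a margin that should stay below that of an all-carbon ring.

For the energies, the level is ωB97M-V/def2-TZVP//B3LYP-D3(BJ)/def2-SVP in the gas phase and the energies are given in electronic energy, unless something else is named; a barrier is counted from the reactant at its lowest located minimum. On the question of which shape, the blind forecast that the chair path would have the lower barrier holds: the barrier in electronic energy above the reactant at its lowest located minimum at ωB97M-V/def2-TZVP//B3LYP-D3(BJ)/def2-SVP in the gas phase on the chair path, 26.1 kcal/mol, is lower than that on the boat path, 32.9 kcal/mol. The blind forecast of 3.0 kcal/mol for the gap by which the chair path would lie below the other, both barriers taken in electronic energy above the reactant at its lowest located minimum at ωB97M-V/def2-TZVP//B3LYP-D3(BJ)/def2-SVP in the gas phase, came out 3.8 kcal/mol too small.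

As for the gap itself, the barrier in electronic energy above the reactant at its lowest located minimum at ωB97M-V/def2-TZVP//B3LYP-D3(BJ)/def2-SVP in the gas phase of the chair path lies 6.8 kcal/mol below that of the boat path. By these barriers, the chair path is favoured over the boat path, of the paths computed. The two sides of the reaction come next: the reaction energy in electronic energy between the separate, relaxed molecules of the two sides at ωB97M-V/def2-TZVP//B3LYP-D3(BJ)/def2-SVP in the gas phase on the boat path, -0.3 kcal/mol, and that on the chair path, -0.7 kcal/mol, are about the same.

What sets the two saddle points apart is asked one question at a time. For the electronic quantities, charges are IAO charges and bond orders are Wiberg bond orders in the IAO basis, at B3LYP-D3(BJ)/def2-SVP. Where along the way each saddle point stands is the opening question, and the transition state is central in both paths. A second question concerns how evenly the six bonds share the change, and here the synchronicity at the boat transition state, 0.81, is smaller than that at the chair transition state, 0.91. On the sequence of events, the calculation finds that at the boat transition state, S7-C6 is further along than C4-C2. In the remaining quantities, the two paths are about the same in the mean share of their change in bond order that the two forming and breaking bonds have made, the charge on C4, the charge on S7, the charge on C6 and the charge on C2, all at the transition state. The barriers at the level of the geometries themselves close the comparison: the barrier in electronic energy above the reactant at its lowest located minimum at B3LYP-D3(BJ)/def2-SVP in the gas phase on the chair path, 19.3 kcal/mol, is lower than that on the boat path, 24.4 kcal/mol.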